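`CC(=O)[N-:1]/[N+:5](C)=[N:8]/C.C[C:3]#[C:7]Br`

The terminal nitrogen N1 of the three-nitrogen chain carries an acetyl group and a formal negative charge. The central nitrogen N5 carries a methyl group and a formal positive charge, and a double bond joins it to N8, which bears a second methyl group. In the other reactant, a carbon-carbon triple bond links C3, which bears a methyl group, to C7, which bears bromine. The reaction as drawn is `CC(=O)[N-:1]/[N+:5](C)=[N:8]/C.C[C:3]#[C:7]Br>>CC(=O)[N:1]1[N:5](C)[N:8](C)[C:7](Br)=[C:3]1C`. As drawn, from left to right, this step is a 1,3-dipolar cycloaddition of an azimine to an alkyne. Two bonds form, N8-C7 and N1-C3, so the methyl-bearing nitrogen N8 ends up on the bromine-bearing carbon C7, and the acetyl-bearing nitrogen N1 on the methyl-bearing carbon C3. The drawn product is a five-membered ring of three nitrogen atoms and two carbon atoms. In that ring, C7-C3 drops to a double bond and N8-N5 drops to a single bond. The bromine stays on C7 and the acetyl group on N1, and both formal charges of the chain are gone from the drawn product.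

The drawing leaves open the height of the barrier and the place of the transition state on the path. Barriers are counted from the complex of the two partners; unless something else is named they are given in electronic energy, in the gas phase, at B3LYP-D3(BJ)/def2-SVP. By bond order is meant the Wiberg bond order in the IAO basis, by charge the IAO charge.

The path is followed through the pairs of atoms that become bonded, N8 with C7 and N1 with C3. 1% into the stretch of the path in which the bonds change, the electronic energy at B3LYP-D3(BJ)/def2-SVP in the gas phase stands at 8.1 kcal/mol above the complex of the two partners; N8-C7 is 2.62 Å long (bond order 0.06), N1-C3 is 2.64 Å long (0.05). Where on the path does the transition state lie? The transition state comes at 37% of the stretch of the path in which the bonds change. Judged by how far the bond changes have come, the transition state is early. How high does it stand? The calculation gives a 14.9 kcal/mol barrier in electronic energy above the complex of the two partners at B3LYP-D3(BJ)/def2-SVP in the gas phase. Beside it stands a 17.7 kcal/mol barrier in electronic energy above the complex of the two partners at ωB97M-V/def2-TZVP//B3LYP-D3(BJ)/def2-SVP in the gas phase. Do N8-C7 and N1-C3 change together or one after the other? At the transition state, N8-C7 and N1-C3 are about equally far along. How far along the path does each new bond reach its midpoint? N8-C7 is half changed at 54% of the stretch of the path in which the bonds change, and N1-C3 is half changed at 57% of that stretch. How many stages does the path have? The path has a single stage.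

Past the transition state, the atoms to look at are again N8 and C7, and N1 and C3. 73% into the stretch of the path in which the bonds change, the electronic energy at B3LYP-D3(BJ)/def2-SVP in the gas phase stands at 5.6 kcal/mol below the complex of the two partners; N8-C7 is 1.75 Å long (bond order 0.80), N1-C3 is 1.84 Å long (0.69). At 73% of that stretch the path is not yet at its end: the energy there lies 47.7 kcal/mol above the minimum at the product end of the path. The step has a reaction energy of -53.3 kcal/mol in electronic energy between the minima at the two ends of the path at B3LYP-D3(BJ)/def2-SVP in the gas phase.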